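Start with what the drawings show. `C[C@@:9]1(C(F)F)[CH:8]=[CH:2][O:7]1` and `C[C@:9]1(c2ccc(Br)cc2)[CH:8]=[CH:2][O:7]1` are both four-membered rings of one oxygen and three carbons, with a carbon-carbon double bond in the ring. In both, O7 is bonded to C2 and to C9, C2 is doubly bonded to C8, and C9 carries a methyl group. The two differ in one group only, the second substituent on C9: a difluoromethyl group in one, a 4-bromophenyl group in the other. The reaction opens the ring. O7-C9 breaks, O7-C2 rises to a double bond, C8-C9 rises to a double bond, and C2-C8 drops to a single bond. The varied group thus stands directly on a carbon that gives up its bond to oxygen.

What could a group in that position do to the barrier? The forecaster reasoned that C9 would take on partial positive character at the transition state. It expected the aryl ring to spread out that electron deficiency and to conjugate with the forming double bond. It thought the two fluorines would pull electron density away from C9 and destabilize such a centre. It concluded that the 4-bromophenyl member would have the lower barrier and guessed a figure for the gap.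

Unless something else is named, an energy here is an electronic energy at ωB97M-V/def2-TZVP on geometries from B3LYP-D3(BJ)/def2-SVP in the gas phase, and a barrier is counted from the reactant at its lowest located minimum. The blind forecast that the 4-bromophenyl member would have the lower barrier holds: the barrier in electronic energy above the reactant at its lowest located minimum at ωB97M-V/def2-TZVP//B3LYP-D3(BJ)/def2-SVP in the gas phase for the 4-bromophenyl member, 26.2 kcal/mol, is lower than that for the difluoromethyl member, 27.7 kcal/mol. As for the size of the gap, the blind forecast of 5.0 kcal/mol for the gap by which the 4-bromophenyl member would lie below the other, both barriers taken in electronic energy above the reactant at its lowest located minimum at ωB97M-V/def2-TZVP//B3LYP-D3(BJ)/def2-SVP in the gas phase, came out 3.5 kcal/mol too large. As a bare difference, the barrier in electronic energy above the reactant at its lowest located minimum at ωB97M-V/def2-TZVP//B3LYP-D3(BJ)/def2-SVP in the gas phase of the 4-bromophenyl member lies 1.5 kcal/mol below that of the difluoromethyl member.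

Does the order of the two members hang on the method? The barrier in electronic energy above the reactant at its lowest located minimum at B3LYP-D3(BJ)/def2-SVP in the gas phase for the difluoromethyl member, 24.8 kcal/mol, is higher than that for the 4-bromophenyl member, 21.4 kcal/mol.

A barrier is one number per member. What has to be known next is what each saddle point looks like. The charges are IAO charges and the bond orders are of Wiberg's kind, in the IAO basis, at B3LYP-D3(BJ)/def2-SVP. Where does each saddle point stand on the path? The transition state is central in both members.

The varied group sits on C9, and the one bond drawn as breaking at that carbon is O7-C9. How long has it become at the saddle point? O7-C9 at the transition state of the 4-bromophenyl member, 2.08 Å, is longer than that bond at the transition state of the difluoromethyl member, 2.02 Å.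

What charges sit at the two ends of that bond? At the oxygen, the charge on O7 at the transition state of the 4-bromophenyl member, -0.47 e, is more negative than that at the transition state of the difluoromethyl member, -0.44 e. At the carbon bearing the varied group, the charge on C9 at the transition state of the 4-bromophenyl member, 0.25 e, is more positive than that at the transition state of the difluoromethyl member, 0.22 e.

Where does each member end up once the ring is open? The reaction energy in electronic energy between the separate, relaxed molecules of the two sides at ωB97M-V/def2-TZVP//B3LYP-D3(BJ)/def2-SVP in the gas phase for the difluoromethyl member, -19.4 kcal/mol, is higher than that for the 4-bromophenyl member, -23.9 kcal/mol.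

Does the breaking distance go along with the barrier in this pair?

In this pair the lower barrier in electronic energy above the reactant at its lowest located minimum at ωB97M-V/def2-TZVP//B3LYP-D3(BJ)/def2-SVP in the gas phase goes with the longer O7-C9 distance at the transition state.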